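The labelled reaction holds every group at the reacting atoms: `COC(=O)C[C:6]1=[C:2](C(F)(F)F)[N:8](C)[C:9](=[O:3])[C:1]1=O>>COC(=O)C[C:6](/[C:2](C(F)(F)F)=[N:8]/C)=[C:1]=O.[C-:9]#[O+:3]`. The step drawn here, read from left to right, is a loss of carbon monoxide from a pyrrole-2,3-dione to an imidoylketene. The reactant `COC(=O)C[C:6]1=[C:2](C(F)(F)F)[N:8](C)[C:9](=[O:3])[C:1]1=O` is a five-membered ring with no formal charge on any atom. Going round it, the atoms are C6, C2, N8, C9 and C1, and C1 is bonded back to C6. C6 carries a methylene group, and that methylene group carries a methyl ester, so the ester carbonyl carbon stands one carbon away from C6. C2 carries a trifluoromethyl group and is joined to C6 by the one carbon-carbon double bond of the ring. N8 carries a methyl group and is bonded to C2 and C9, so it is an amide nitrogen that is also attached to the alkene carbon C2. C9 is a carbonyl carbon, double-bonded to O3, with N8 and C1 as its other two neighbours. C1 is a second carbonyl carbon, and its oxygen bears no label. The two carbonyl carbons C9 and C1 are directly bonded to each other.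

Two bonds break in the step as drawn, N8-C9 and C9-C1, and both end at C9. With both gone, C9 keeps O3 and nothing else, so that pair leaves as `[C-:9]#[O+:3]`. C9-O3 rises to a triple bond, and the drawn product carries a negative formal charge on C9 and a positive one on O3. The rest of the ring opens into the chain `COC(=O)C[C:6](/[C:2](C(F)(F)F)=[N:8]/C)=[C:1]=O`. N8-C2 rises to a double bond, so N8 is now an imine nitrogen carrying its methyl group, and C2 keeps its trifluoromethyl group. C1-C6 rises to a double bond and C1 keeps its oxygen, so C6, C1 and that oxygen make up the ketene unit. C6-C2 drops to a single bond and links the ketene unit to the imine carbon. C6 keeps the methylene group with its ester. No bond forms between atoms that were unbonded in the reactant. The methyl, trifluoromethyl and ester groups stand on the same atoms on both sides of the reaction.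

Energies are electronic, at B3LYP-D3(BJ)/def2-SVP in the gas phase, counted from the minimum at the reactant end of the path; how far a bond has come means the share made of its change in Wiberg bond order between the path's two ends. This step's barrier is 51.2 kcal/mol and its reaction energy +40.9 kcal/mol. The saddle point has N8-C9 at 2.15 Å (bond order 0.27) and C9-C1 at 2.32 Å (bond order 0.21). On the mean the two breaking bonds have come 76% of their way at the saddle point; the 182 steps of its class computed alike show a median of 74%, eight of ten between 71% and 77%: this step lies at the upper edge of that span, within a point of its end. Cut in two at their median reaction energy, +37.8 kcal/mol, these steps part so: the less uphill half has its saddle points at a median of 73%, the other half at 75%: in this class the bonds have come less far at the saddle points of the less uphill steps; this step is of the more uphill half. The 154 classes computed alike, cut in three by their median reaction energies: in the most downhill third (-108.0 kcal/mol to -35.0 kcal/mol) the classes' saddle points lie at a median of 26%, in the middle third at 39%, in the third at the uphill end (-10.0 kcal/mol to +38.3 kcal/mol) at 51%; this step's class, at +37.8 kcal/mol, is of the last third; for related steps textbooks know this direction, the more downhill the earlier the saddle point, as the Hammond postulate. In this step's class the bonds have come within 3 points of the class's median in eight of ten or more of the steps: so much to allow for on a next step of the class; less far the less uphill that next step is. On the same geometries the more reliable ωB97M-V/def2-TZVP gives this step a reaction energy of +32.0 kcal/mol. At ωB97M-V/def2-TZVP the median reaction energy for this step's class would be about +29 kcal/mol in place of +37.8 kcal/mol.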